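The forecaster's first thought, a mistaken one, was that the bare methylene carbon would be the more nucleophilic end of the nitrone; that end is in fact the oxygen. The drawing in front of it is `COC(=O)C[N+:3](=[CH2:9])[O-:8].Fc1cc(F)cc([C:6]#[CH:7])c1>>COC(=O)C[N:3]1[CH2:9][C:6](c2cc(F)cc(F)c2)=[CH:7][O:8]1`. As drawn, from left to right, this step is a 1,3-dipolar cycloaddition of a nitrone to an alkyne. Here partner A is `[CH2:9]=[N+:3]([O-:8])CC(=O)OC`, which bears N3, O8 and C9, and partner B is `[CH:7]#[C:6]c1cc(F)cc(F)c1`, which bears C6 and C7.

Reading the drawing, N3 carries the ester arm and the alkyne carries a difluorophenyl ring on C6, while C7 is the terminal carbon with its hydrogen. Two bonds form, C9-C6 and O8-C7. A five-membered ring closes, made of N3, C9, C6, C7 and O8. In that ring C9-N3 drops to a single bond, and C6-C7 drops from a triple to a double bond.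

The forecaster reasoned that C9-C6 would form somewhat ahead of O8-C7, since the softer nitrone carbon should pair readily with the aryl-bearing alkyne carbon. It thought the aryl group on C6 would keep the two distances close to each other. It guessed a length for each forming bond, with C9-C6 the shorter of the two. The forecaster argued that the linear alkyne would need to bend only a little. It assumed that the dipole would give up little stabilisation. The forecaster concluded that the transition state would be central. The forecaster judged the barrier from the alkyne, which it thought mildly electron-poor.

Now the calculation. The path has a single stage, and the saddle point on it has a single imaginary frequency of 412i cm-1. The optimised structure there has C9-C6 at 2.28 Å at the transition state. The forecast of 2.20 Å for C9-C6 was 0.08 Å too short, which counts as a hit. The bond to oxygen comes next, with O8-C7 at 2.03 Å. The forecast of 2.30 Å for O8-C7 was 0.27 Å too long. For comparison, the path finishes with C9-C6 at 1.52 Å at the product end of the path and O8-C7 at 1.35 Å.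

How far along is the saddle point? The bond orders are of Wiberg's kind, in the IAO basis, at B3LYP-D3(BJ)/def2-SVP. The two new bonds show C9-C6 with a bond order of 0.29 at the transition state and O8-C7 with a bond order of 0.35. The bonds of the old framework show C9-N3 with a bond order of 1.42, C6-C7 with a bond order of 2.44 and N3-O8 with a bond order of 1.22. C9-C6 has made 30% of its change in bond order, and O8-C7 has made 31% of its change in bond order. On average the two forming bonds stand at 30% of their change in bond order. As for the look of the saddle point, the blind forecast that the transition state would be central does not hold: the transition state is early. The same structure has a synchronicity of 0.98 at the transition state, and at the transition state, O8-C7 and C9-C6 are about equally far along.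

What do the orbitals of the two molecules look like? Partner A has the HOMO of partner A at -6.3 eV at B3LYP-D3(BJ)/def2-SVP and the LUMO of partner A at -0.9 eV at B3LYP-D3(BJ)/def2-SVP. Partner B has the HOMO of partner B at -7.0 eV at B3LYP-D3(BJ)/def2-SVP and the LUMO of partner B at -1.6 eV at B3LYP-D3(BJ)/def2-SVP. The gap from the HOMO of partner B to the LUMO of partner A at B3LYP-D3(BJ)/def2-SVP, 6.1 eV, is larger than the gap from the HOMO of partner A to the LUMO of partner B at B3LYP-D3(BJ)/def2-SVP, 4.7 eV.

Now the energy side: energies are given in electronic energy at ωB97M-V/def2-TZVP//B3LYP-D3(BJ)/def2-SVP in the gas phase and a barrier is counted from the separated molecules, unless something else is named. On the cost of bending the partners into the saddle-point shape, the electronic distortion energy of partner A at B3LYP-D3(BJ)/def2-SVP in the gas phase, 12.7 kcal/mol, is larger than that of partner B, 10.4 kcal/mol. Between the bent partners the calculation has an electronic interaction energy of -19.1 kcal/mol between the two distorted partners at the transition state at B3LYP-D3(BJ)/def2-SVP in the gas phase. The step as a whole comes to a -53.8 kcal/mol reaction energy at ωB97M-V/def2-TZVP//B3LYP-D3(BJ)/def2-SVP in the gas phase, in electronic energy, between the separate, relaxed molecules of the two sides. The geometry method by itself gives a barrier of 4.1 kcal/mol at B3LYP-D3(BJ)/def2-SVP in the gas phase, in electronic energy, above the separated molecules. The climb that counts here is a barrier of 10.0 kcal/mol at ωB97M-V/def2-TZVP//B3LYP-D3(BJ)/def2-SVP in the gas phase, in electronic energy, above the separated molecules. The blind forecast of 14.0 kcal/mol for the barrier in electronic energy above the separated molecules at ωB97M-V/def2-TZVP//B3LYP-D3(BJ)/def2-SVP in the gas phase was 4.0 kcal/mol too high.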